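Both reactions bring a ketene together with methylketene, `CC=C=O`, and both drawn products are four-membered rings with two ketone carbonyl groups set opposite each other. The bromo member is `C[CH:2]=[C:6]=O.O=[C:8]=[CH:3]Br>>C[C@@H:2]1[C:6](=O)[C@@H:3](Br)[C:8]1=O`, and the isopropyl member is `C[CH:2]=[C:6]=O.CC(C)[CH:3]=[C:8]=O>>CC(C)[C@@H:3]1[C:6](=O)[C@@H:2](C)[C:8]1=O`. In each, C2 carries the methyl group and is joined to the carbonyl carbon C6, while the partner supplies C3 and its carbonyl carbon C8. C2-C8 forms, C6-C3 forms, and the ring closes through these two new bonds. C2-C6 drops to a single bond, and C3-C8 drops to a single bond. The one change lies on C3, the terminal carbon of the partner: a bromine atom in the bromo member, an isopropyl group in the isopropyl member. That group sits directly on an atom that gains a bond, and next to C8, the atom that gains the other.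

The forecaster reasoned that the barrier would depend mainly on how electrophilic C8 was and on how much the group on C3 would obstruct the approach. Bromine was expected to withdraw electron density inductively and leave C8 more electrophilic. A compact bromine should also leave the closure at C3 unobstructed. An isopropyl group was expected to push electron density into the ketene and blunt the electrophilicity of C8. Its branching should also obstruct the approach of C6 to C3. The forecaster concluded that both effects pointed one way and that the bromo member would have the lower barrier; it also guessed the size of the gap.

Barriers are counted from the separated molecules; unless something else is named they are given in electronic energy, in the gas phase, at ωB97M-V/def2-TZVP//B3LYP-D3(BJ)/def2-SVP. On the direction of the effect, the blind forecast that the bromo member would have the lower barrier holds: the barrier in electronic energy above the separated molecules at ωB97M-V/def2-TZVP//B3LYP-D3(BJ)/def2-SVP in the gas phase for the bromo member, 12.6 kcal/mol, is lower than that for the isopropyl member, 18.4 kcal/mol. The blind forecast of 4.0 kcal/mol for the gap by which the bromo member would lie below the other, both barriers taken in electronic energy above the separated molecules at ωB97M-V/def2-TZVP//B3LYP-D3(BJ)/def2-SVP in the gas phase, came out 1.8 kcal/mol too small, which counts as a hit. Stated from one member to the other, the barrier in electronic energy above the separated molecules at ωB97M-V/def2-TZVP//B3LYP-D3(BJ)/def2-SVP in the gas phase of the bromo member lies 5.8 kcal/mol below that of the isopropyl member.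

With the barriers in hand, the transition states come next. By bond order is meant the Wiberg bond order in the IAO basis, at B3LYP-D3(BJ)/def2-SVP. The group stands on C3. The bond to ask about next is C6-C3, the one that ends on that atom, and then C2-C8 at the neighbouring carbon. In the optimised structures, C6-C3 at the transition state of the isopropyl member, 2.69 Å, is longer than C2-C8, 1.71 Å. Turning to the bromo member, C2-C8 at the transition state of the bromo member, 1.71 Å, is shorter than C6-C3, 2.66 Å. For the progress of the two bonds, at the transition state of the isopropyl member, C2-C8 is further along than C6-C3. The bromo member reads this way: at the transition state of the bromo member, C2-C8 is further along than C6-C3. Set across the pair, the two members are about the same in the C2-C8 distance, the C6-C3 distance, the mean share of their change in bond order that the two forming bonds have made and the synchronicity, all at the transition state. For the position along the path, the transition state is central in both members. For the products, the reaction energy in electronic energy between the separate, relaxed molecules of the two sides at ωB97M-V/def2-TZVP//B3LYP-D3(BJ)/def2-SVP in the gas phase for the bromo member, -31.0 kcal/mol, is lower than that for the isopropyl member, -29.8 kcal/mol. Last comes the pair of barriers on the footing of the geometries themselves: the barrier in electronic energy above the separated molecules at B3LYP-D3(BJ)/def2-SVP in the gas phase for the bromo member, 9.0 kcal/mol, is lower than that for the isopropyl member, 14.6 kcal/mol.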